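The bonds at issue in `CS/[CH:1]=[CH:2]/[CH:9]=[CH2:7].Fc1cccc([CH:8]=[O:3])c1>>CS[C@H:1]1[CH:2]=[CH:9][CH2:7][C@H:8](c2cccc(F)c2)[O:3]1` are C7-C8 and C1-O3. C7-C8 forms between the methylene end of the diene and the aldehyde carbon, and C1-O3 forms between the opposite end of the diene and the aldehyde oxygen. The drawing also demands changes in the bonds that stay. C8-O3 drops to a single bond, C7-C9 drops to a single bond, C2-C1 drops to a single bond, and C9-C2 rises to a double bond. The product ring holds six atoms: C1, C2, C9, C7, C8 and O3. At the transition state the reacting atoms form a ring of that size in all four members of the series.

The aldehyde `O=Cc1cccc(F)c1` is common to all four, with its fluorine meta to the formyl group. What varies is the group on C1, which therefore sits directly on a reacting atom, at the diene end opposite C7. The methylthio member starts from `[CH2:7]=[CH:9]/[CH:2]=[CH:1]/SC`, the acetyl member from `[CH2:7]=[CH:9]/[CH:2]=[CH:1]/C(C)=O`, the fluoro member from `[CH2:7]=[CH:9]/[CH:2]=[CH:1]/F` and the methyl member from `[CH2:7]=[CH:9]/[CH:2]=[CH:1]/C`. Two of these groups reach C1 through carbon: the acetyl group through a carbonyl carbon, the methyl group through a saturated one. The methylthio group reaches it through sulfur, and the fluoro group is a lone fluorine atom.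

Three things are open. How high is the barrier in each member? How do the two new bonds stand at the transition state? And which other quantity changes from member to member along with the barrier?

The barriers come first. For all the energies that appear here, unless the sentence names something else, read every energy as electronic energy at ωB97M-V/def2-TZVP on geometries from B3LYP-D3(BJ)/def2-SVP in the gas phase and every barrier as measured from the separated molecules. The members are compared by their exo transition states, and the endo ones are left out. In the calculation, in rising order of the barrier in electronic energy above the separated molecules at ωB97M-V/def2-TZVP//B3LYP-D3(BJ)/def2-SVP in the gas phase: the methylthio member, 22.1 kcal/mol; the fluoro member, 23.4 kcal/mol, and the methyl member, 23.6 kcal/mol, about the same; the acetyl member, 27.1 kcal/mol. Across the four members this amounts to a range of 5.0 kcal/mol between the lowest and the highest value of the barrier in electronic energy above the separated molecules at ωB97M-V/def2-TZVP//B3LYP-D3(BJ)/def2-SVP in the gas phase in the series.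

The saddle points themselves are the next place to look, and two further terms enter with them: by bond order is meant the Wiberg bond order in the IAO basis, by charge the IAO charge, at B3LYP-D3(BJ)/def2-SVP. How close have the atoms of the new carbon-carbon bond come? In the optimised structures, in rising order of the length of C7-C8 at the transition state: the methylthio member, 1.99 Å; the acetyl member, 2.03 Å; the methyl member, 2.08 Å; the fluoro member, 2.13 Å. Does this distance go along with the barrier?

Among the four members, in three of the five pairs that differ in both, the lower barrier in electronic energy above the separated molecules at ωB97M-V/def2-TZVP//B3LYP-D3(BJ)/def2-SVP in the gas phase goes with the shorter C7-C8 distance at the transition state, in the other two with the longer: the two do not go one way together.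

Now the other new bond, where oxygen meets the carbon that carries the group. At these saddle points, in rising order of the length of C1-O3 at the transition state: the fluoro member, 1.95 Å; the acetyl member, 1.99 Å, and the methyl member, 1.99 Å, about the same; the methylthio member, 2.07 Å. Which of the two new bonds has come further in the methylthio member? Here at the transition state of the methylthio member, C7-C8 is further along than C1-O3. And where does each transition state stand on the path as a whole? The calculation finds that the transition state of the methylthio member is central, and that the transition state of the acetyl member is central. Likewise the transition state of the methyl member is central, and the transition state of the fluoro member is early.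

The group stands on C1. The next quantity to ask about is the charge on that atom. In the computed structures, in rising order of the charge on C1 at the transition state: the methylthio member, -0.12 e; the acetyl member, -0.03 e; the methyl member, 0.05 e; the fluoro member, 0.31 e. Does this charge go along with the barrier?

Among the four members, in three of the five pairs that differ in both, the lower barrier in electronic energy above the separated molecules at ωB97M-V/def2-TZVP//B3LYP-D3(BJ)/def2-SVP in the gas phase goes with the more negative charge on C1 at the transition state, in the other two with the more positive: the two do not go one way together.

The atom that meets C1 comes next. On O3, in rising order of the charge on O3 at the transition state: the methylthio member, -0.49 e; the acetyl member, -0.45 e, and the methyl member, -0.45 e, and the fluoro member, -0.44 e, about the same. The atoms of the other new bond can be read in the same way. The methylthio member has -0.29 e on C7 at the transition state of the methylthio member and 0.15 e on C8. The fluoro member has -0.30 e on C7 at the transition state of the fluoro member and 0.15 e on C8.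

There remains the energy of the whole change, from the two separate molecules to the ring. For this quantity, in rising order of the reaction energy in electronic energy between the separate, relaxed molecules of the two sides at ωB97M-V/def2-TZVP//B3LYP-D3(BJ)/def2-SVP in the gas phase: the fluoro member, -33.5 kcal/mol; the methylthio member, -27.4 kcal/mol; the methyl member, -25.0 kcal/mol; the acetyl member, -22.4 kcal/mol. Does the reaction energy go along with the barrier here?

Among the four members, in four of the five pairs that differ in both, the lower barrier in electronic energy above the separated molecules at ωB97M-V/def2-TZVP//B3LYP-D3(BJ)/def2-SVP in the gas phase goes with the lower reaction energy between the separate, relaxed molecules of the two sides, in the other one with the higher.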